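`C[C:8](/[CH:7]=[N:6]/c1ccc(C2OCCO2)cc1)=[N+:9]=[N-:3]`

Carbon C8 bears a methyl group and the diazo unit N9-N3, in which N9 carries the formal positive charge and N3 the formal negative one. Its neighbour C7 carries one hydrogen and a double bond to the imine nitrogen N6, and N6 bears a phenyl ring with a dioxolane ring at the para position. The two ends of this chain, N3 and N6, are both nitrogen atoms. With labels on the reacting atoms, the step reads `C[C:8](/[CH:7]=[N:6]/c1ccc(C2OCCO2)cc1)=[N+:9]=[N-:3]>>C[c:8]1[cH:7][n:6](-c2ccc(C3OCCO3)cc2)[n:3][n:9]1`. The step drawn here, read from left to right, is a ring closure of an alpha-diazoimine to a 1,2,3-triazole. The triazole on the right has a five-membered ring. Its new bond is N6-N3, which forms in this step.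

The forecaster pictured the conjugated chain as nearly preorganised for closure, and it reasoned that the way to the saddle point should carry a low conformational cost. It judged the methyl and aryl groups mild in effect and the acetal a spectator. It reasoned that a five-membered ring with ideal angles should keep the barrier within the range of facile thermal closures. The forecaster expected the reaction to run downhill. It reasoned that an energy-rich diazo unit would give way to an aromatic triazole, and it argued that the aryl group on nitrogen should extend the conjugation of that ring.

What follows is electronic energy at ωB97M-V/def2-TZVP on geometries from B3LYP-D3(BJ)/def2-SVP in the gas phase wherever nothing else is named, with each barrier counted from the minimum at the reactant end of the path. The closure faces a barrier in electronic energy above the minimum at the reactant end of the path at ωB97M-V/def2-TZVP//B3LYP-D3(BJ)/def2-SVP in the gas phase that comes to 8.9 kcal/mol. The blind forecast of 12.0 kcal/mol for the barrier in electronic energy above the minimum at the reactant end of the path at ωB97M-V/def2-TZVP//B3LYP-D3(BJ)/def2-SVP in the gas phase was 3.1 kcal/mol too high.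

The kind of energy comes next. Vibrational correction of the saddle point and the minimum gives a barrier in electronic energy with zero-point energy above the minimum at the reactant end of the path at ωB97M-V/def2-TZVP//B3LYP-D3(BJ)/def2-SVP in the gas phase that comes to 8.7 kcal/mol. The thermal step onward yields a barrier in enthalpy above the minimum at the reactant end of the path at ωB97M-V/def2-TZVP//B3LYP-D3(BJ)/def2-SVP in the gas phase that comes to 8.0 kcal/mol. The harmonic treatment of all modes yields a barrier in free energy (harmonic, 1 atm) above the minimum at the reactant end of the path at ωB97M-V/def2-TZVP//B3LYP-D3(BJ)/def2-SVP in the gas phase that comes to 9.7 kcal/mol. Treating the low modes separately yields a barrier in free energy (low modes after Grimme, 1 atm) above the minimum at the reactant end of the path at ωB97M-V/def2-TZVP//B3LYP-D3(BJ)/def2-SVP in the gas phase that comes to 9.4 kcal/mol. The standard state of a free energy for a dissolved species is the reference concentration to which that free energy is referred. On the molar standard state, the harmonic route brings a barrier in free energy (harmonic, 1 M) above the minimum at the reactant end of the path at ωB97M-V/def2-TZVP//B3LYP-D3(BJ)/def2-SVP in the gas phase that comes to 9.7 kcal/mol. The low-mode route on that state brings a barrier in free energy (low modes after Grimme, 1 M) above the minimum at the reactant end of the path at ωB97M-V/def2-TZVP//B3LYP-D3(BJ)/def2-SVP in the gas phase that comes to 9.4 kcal/mol.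

The level of theory is the other setting that can change while the structures stay put. On the geometries optimised at B3LYP-D3(BJ)/def2-SVP, the saddle point's and those of the minima on both sides, the barrier in electronic energy above the minimum at the reactant end of the path in the gas phase comes to 6.6 kcal/mol at B3LYP-D3(BJ)/def2-SVP, 7.1 kcal/mol at B3LYP/6-31G(d), 6.9 kcal/mol at PBE0-D3(BJ)/def2-SVP, 7.9 kcal/mol at PBE0-D3(BJ)/def2-TZVP and 8.9 kcal/mol at ωB97M-V/def2-TZVP. Measured against the geometry's own level, the smaller basis set of the older functional comes first: in electronic energy in the gas phase, the change from B3LYP-D3(BJ)/def2-SVP to B3LYP/6-31G(d)//B3LYP-D3(BJ)/def2-SVP moves the barrier, counted from the minimum at the reactant end of the path, by 0.4 kcal/mol, which counts as about the same (this shift includes the effect of dropping the dispersion correction). A change of functional comes second: in electronic energy in the gas phase, the change from B3LYP-D3(BJ)/def2-SVP to PBE0-D3(BJ)/def2-SVP//B3LYP-D3(BJ)/def2-SVP moves the barrier, counted from the minimum at the reactant end of the path, by 0.2 kcal/mol, which counts as about the same. A change of basis set as well comes third: in electronic energy in the gas phase, the change from B3LYP-D3(BJ)/def2-SVP to PBE0-D3(BJ)/def2-TZVP//B3LYP-D3(BJ)/def2-SVP raises the barrier, counted from the minimum at the reactant end of the path, by 1.3 kcal/mol.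

Solvent models enter last. The first solvent appears in two treatments: going from the gas phase to a conductor-like polarizable continuum model of acetonitrile at B3LYP-D3(BJ)/def2-SVP, in electronic energy, moves the barrier, counted from the minimum at the reactant end of the path, by 0.7 kcal/mol, which counts as about the same, and going from the gas phase to the SMD (solvation model based on density) continuum model of acetonitrile at B3LYP-D3(BJ)/def2-SVP, in electronic energy, moves the barrier, counted from the minimum at the reactant end of the path, by 0.2 kcal/mol, which counts as about the same. The second solvent appears in the same two: going from the gas phase to a conductor-like polarizable continuum model of toluene at B3LYP-D3(BJ)/def2-SVP, in electronic energy, moves the barrier, counted from the minimum at the reactant end of the path, by 0.4 kcal/mol, which counts as about the same, and going from the gas phase to the SMD (solvation model based on density) continuum model of toluene at B3LYP-D3(BJ)/def2-SVP, in electronic energy, moves the barrier, counted from the minimum at the reactant end of the path, by 0.2 kcal/mol, which counts as about the same.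

Where does the step lead? The closure has a reaction energy in electronic energy between the minima at the two ends of the path at B3LYP-D3(BJ)/def2-SVP in the gas phase that comes to -21.1 kcal/mol. The step shows a reaction energy in electronic energy between the minima at the two ends of the path at ωB97M-V/def2-TZVP//B3LYP-D3(BJ)/def2-SVP in the gas phase that comes to -26.1 kcal/mol. The blind forecast of -29.0 kcal/mol for the reaction energy in electronic energy between the minima at the two ends of the path at ωB97M-V/def2-TZVP//B3LYP-D3(BJ)/def2-SVP in the gas phase was 2.9 kcal/mol too low.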